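`COC(OC)[CH2:6][OH:4].COC[N:5]=[CH2:8]`

C6 carries the hydroxyl oxygen O4 with its hydrogen H4, bears the hydrogen H6, and is joined to a carbon with two methoxy groups. In the other molecule N5 is double-bonded to the methylene end C8, and N5 also bears a methoxymethyl group.

What do these two molecules do to each other? Drawn in full, the step is `COC(OC)[CH2:6][OH:4].COC[N:5]=[CH2:8]>>COC(OC)[CH:6]=[O:4].COC[NH:5][CH3:8]`. As drawn, from left to right, this step is an uncatalysed transfer of two hydrogens from an alcohol to an imine.

Which bonds must change? H6-C8 forms and H4-N5 forms, while H6-C6 breaks and O4-H4 breaks. C6-O4 gains double-bond character and C8-N5 drops to a single bond.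

What should all this cost, and what should it pay back? The forecaster reasoned that a cyclic transfer of two hydrogens between neutral molecules would be costly, because H6 would have to move through a strongly bent geometry and the H6-C6 bond would be a strong, non-polar one to break. The forecaster expected a mildly exothermic step, because hydrogenating the imine should release more energy than dehydrogenating the alcohol would cost.

How high is the barrier, then? Unless the sentence names something else, read every energy as electronic energy at ωB97M-V/def2-TZVP on geometries from B3LYP-D3(BJ)/def2-SVP in the gas phase and every barrier as measured from the separated molecules. The calculation finds a barrier of 29.0 kcal/mol above the separated molecules, in electronic energy at ωB97M-V/def2-TZVP//B3LYP-D3(BJ)/def2-SVP in the gas phase. The blind forecast of 36.0 kcal/mol for the barrier in electronic energy above the separated molecules at ωB97M-V/def2-TZVP//B3LYP-D3(BJ)/def2-SVP in the gas phase lies 7.0 kcal/mol over the calculated value.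

From where else can the climb be counted? The two partners also form a complex, a minimum at the reactant end of the path. From that minimum the saddle point shows a barrier of 36.6 kcal/mol above the complex of the two partners, in electronic energy at ωB97M-V/def2-TZVP//B3LYP-D3(BJ)/def2-SVP in the gas phase.

How far apart do the two zeros lie? Counted from the complex of the two partners the barrier in electronic energy at B3LYP-D3(BJ)/def2-SVP in the gas phase is 12.5 kcal/mol higher than counted from the separated molecules. The depth of the complex is no sharp number here: in a double-zeta basis close partners borrow each other's basis functions, and that lowers both the complex and the transition state by a few kcal/mol against the separated molecules.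

What happens when the structures stay fixed and only the method of the energy changes? Level after level on the same structures (the saddle point and the minima on both sides, from B3LYP-D3(BJ)/def2-SVP), the barrier in electronic energy above the separated molecules in the gas phase reads 17.0 kcal/mol at B3LYP-D3(BJ)/def2-SVP, 23.8 kcal/mol at B3LYP-D3(BJ)/def2-TZVP, 25.8 kcal/mol at M06-2X/6-31G(d) and 29.0 kcal/mol at ωB97M-V/def2-TZVP. Two of these readings can be set against the first one. From B3LYP-D3(BJ)/def2-SVP to B3LYP-D3(BJ)/def2-TZVP//B3LYP-D3(BJ)/def2-SVP the barrier, counted from the separated molecules, rises by 6.8 kcal/mol; both barriers are in electronic energy in the gas phase. Next, from B3LYP-D3(BJ)/def2-SVP to M06-2X/6-31G(d)//B3LYP-D3(BJ)/def2-SVP the barrier, counted from the separated molecules, rises by 8.8 kcal/mol; both barriers are in electronic energy in the gas phase.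

Where does the step lead? Concerning the balance between the two sides, the blind forecast of -6.0 kcal/mol for the reaction energy in electronic energy between the separate, relaxed molecules of the two sides at ωB97M-V/def2-TZVP//B3LYP-D3(BJ)/def2-SVP in the gas phase lies 1.3 kcal/mol under the calculated value and counts as a hit. The two sides show a reaction energy that comes to -4.7 kcal/mol between the separate, relaxed molecules of the two sides, in electronic energy at ωB97M-V/def2-TZVP//B3LYP-D3(BJ)/def2-SVP in the gas phase. The path has a reaction energy that comes to -2.9 kcal/mol between the minima at the two ends of the path, in electronic energy at ωB97M-V/def2-TZVP//B3LYP-D3(BJ)/def2-SVP in the gas phase. Its end points also give a reaction energy that comes to -3.0 kcal/mol between the minima at the two ends of the path, in electronic energy at B3LYP-D3(BJ)/def2-SVP in the gas phase.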